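`CO[C:3]([C:5](C)=[CH2:2])=[CH2:8].[CH2:7]=[O:1]>>CO[C:3]1=[C:5](C)[CH2:2][O:1][CH2:7][CH2:8]1`

`C[C:5](=[CH2:2])[C:3](Cl)=[CH2:8].[CH2:7]=[O:1]>>C[C:5]1=[C:3](Cl)[CH2:8][CH2:7][O:1][CH2:2]1`

The pair shown is made of two reactions of a single class: each time, from left to right as drawn, a hetero-Diels-Alder reaction of a diene with a heterodienophile.

The methoxy member and the chloro member share formaldehyde on the left-hand side, with its double bond C7-O1, beside a diene that has a methyl group on C5 and the double bonds C5-C2 and C8-C3. The right-hand side of each holds one product, a six-membered ring with one oxygen atom in it. In both reactions the right-hand side has two bonds that the left-hand side lacks: C8-C7 forms and C2-O1 forms. C8-C3, C5-C2 and C7-O1 each drops to a single bond, and C3-C5 rises to a double bond. The one changed group stands on C3: a methoxy group in the methoxy member, a chlorine atom in the chloro member. On each side this group sits directly on C3, itself an atom whose bonds change, and C3 is bonded to C8, one end of the new bond C8-C7.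

The four reaction energies are electronic energies, computed for the gas phase; either member's reaction energy is a difference between the separate, relaxed molecules of the two sides: right-hand side less left-hand side; at neither level is a structure relaxed again: reactants and products stand as optimised at B3LYP-D3(BJ)/def2-SVP; lower means further towards the negative; at 1.0 kcal/mol or less apart, two reaction energies are too close to call.

The methoxy member has a reaction energy of -29.4 kcal/mol at B3LYP-D3(BJ)/def2-SVP, the chloro member one of -34.9 kcal/mol; the two differ by 5.5 kcal/mol, with the chloro member the lower.

At B3LYP-D3(BJ)/def2-TZVP the reaction energy of the methoxy member is -23.1 kcal/mol and that of the chloro member -28.5 kcal/mol; the chloro member's reaction energy is the lower of the two, by 5.4 kcal/mol.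

The difference, the chloro member's reaction energy less the methoxy member's, is itself a reaction energy: that of a formal exchange, the chloro member's reaction run forwards and the methoxy member's run backwards.

Putting B3LYP-D3(BJ)/def2-TZVP in place of B3LYP-D3(BJ)/def2-SVP shifts the methoxy member's reaction energy by +6.3 kcal/mol and the chloro member's by +6.4 kcal/mol; with its sign, the difference is -5.5 kcal/mol before and -5.4 kcal/mol after the change, 0.1 kcal/mol apart.

In this class, where 1,499 pairs of 1,358 reactions are counted, the median shift of a reaction energy is 7.2 kcal/mol in size, the median change of a difference 0.5 kcal/mol; eight in ten differences change by 1.1 kcal/mol or less; of 1,075 pairs with a lower member at B3LYP-D3(BJ)/def2-SVP, that member is still the lower at B3LYP-D3(BJ)/def2-TZVP in 990, the other one in 3, and the call is too close in 82; this pair was itself counted for the class.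

For one more pair from the class, the difference at B3LYP-D3(BJ)/def2-TZVP can be put equal to the one at B3LYP-D3(BJ)/def2-SVP, a rule that is off by 1.1 kcal/mol or less eight times out of ten; of the 1,075 ranked pairs the ranking survives in 990; a difference changes by 0.5 kcal/mol in the median, a reaction energy on its own shifts by 7.2 kcal/mol: at least twice as much; the 1.1 kcal/mol reflects how the differences scatter, not how accurate either level is.

Carried over unchanged, this pair's difference would be off by 0.1 kcal/mol, within the 1.1 kcal/mol allowed; and the chloro member keeps the lower reaction energy from B3LYP-D3(BJ)/def2-SVP to B3LYP-D3(BJ)/def2-TZVP.

How often such an estimate holds was counted on some computed cases of the class; for further cases it may hold less often.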